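I start with what is drawn. The reactant is `C/[CH:3]=[C:9](\C)O[C:6](=O)[NH:7]N`. C3 is an alkene carbon with one hydrogen and a methyl group. C9, its partner in the double bond, carries a methyl group and an oxygen. That oxygen leads on to C6, a carbonyl carbon. C6 is also bonded to N7, and N7 bears a hydrogen and an amino group.

Now the product, `C[CH:3]([C:9]1(C)O[C:6]1=O)[NH:7]N`. N7 sits on C3. C6 is attached to C9. So C9, the oxygen and C6 make a three-membered ring in the product, with the carbonyl oxygen still on C6.

I list the changes. C6-C9 forms. N7-C3 forms. N7-C6 breaks. C9-C3 drops to a single bond. The hydrazine unit leaves the carbonyl carbon and lands on the alkene carbon, all in the same step.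

I count the reacting atoms: C3, C9, C6, N7. At the saddle point they form a ring of four atoms.

Now I need an energy, and I fix the convention at once. For everything below, the level is B3LYP-D3(BJ)/def2-SVP in the gas phase and the energies are given in electronic energy, unless something else is named; a barrier is counted from the minimum at the reactant end of the path. The saddle point and the minima on both sides were optimised there. Every other level is a single point on those geometries.

What is open? How high is the barrier for this four-atom exchange? What does the dispersion term do to it? How far does the number differ when another level is put on the same structures?

I take the dispersion term as the opening item. The comparison within the same basis set tells me that at B3LYP-D3(BJ)/def2-SVP, in electronic energy, the D3(BJ) dispersion term lowers the barrier, counted from the minimum at the reactant end of the path, by 1.5 kcal/mol.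

Next comes the second level by name. The single point reveals that set against B3LYP-D3(BJ)/def2-SVP, M06-2X/def2-TZVP//B3LYP-D3(BJ)/def2-SVP moves the barrier, counted from the minimum at the reactant end of the path, by 0.9 kcal/mol, which counts as about the same, both in electronic energy in the gas phase.

Then the third. Here, set against B3LYP-D3(BJ)/def2-SVP, ωB97M-V/def2-TZVP//B3LYP-D3(BJ)/def2-SVP moves the barrier, counted from the minimum at the reactant end of the path, by 0.5 kcal/mol, which counts as about the same, both in electronic energy in the gas phase.

With the shifts told, I set down the barriers themselves: with the saddle point and the minima on both sides kept as optimised at B3LYP-D3(BJ)/def2-SVP, the barrier in electronic energy above the minimum at the reactant end of the path in the gas phase comes to 76.8 kcal/mol at B3LYP-D3(BJ)/def2-SVP, 78.3 kcal/mol at B3LYP/def2-SVP, 77.7 kcal/mol at M06-2X/def2-TZVP and 76.4 kcal/mol at ωB97M-V/def2-TZVP.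

I also want the other end of the path. How does the product minimum stand against the reactant minimum? At the geometry's own level the calculation finds a 32.9 kcal/mol reaction energy in electronic energy between the minima at the two ends of the path at B3LYP-D3(BJ)/def2-SVP in the gas phase. Leaving the dispersion term out, I get a 34.6 kcal/mol reaction energy in electronic energy between the minima at the two ends of the path at B3LYP/def2-SVP//B3LYP-D3(BJ)/def2-SVP in the gas phase. The next single point yields a 30.4 kcal/mol reaction energy in electronic energy between the minima at the two ends of the path at M06-2X/def2-TZVP//B3LYP-D3(BJ)/def2-SVP in the gas phase. The final one returns a 28.4 kcal/mol reaction energy in electronic energy between the minima at the two ends of the path at ωB97M-V/def2-TZVP//B3LYP-D3(BJ)/def2-SVP in the gas phase.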